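As drawn, the five-membered ring of `Br[c:1]1[cH:9][cH:7][cH:2]o1` carries bromine on C1, next to the ring oxygen, while C2 on the other side of that oxygen bears only hydrogen. In `[CH2:8]=[CH:4]C(N)=O` the amide group sits on C4, and C8 is a methylene end. Two bonds form, C1-C8 and C2-C4, giving the oxygen-bridged bicycle `NC(=O)[C@H:4]1[CH2:8][C@:1]2(Br)[CH:9]=[CH:7][C@H:2]1O2`. In the drawn structures C9-C7 rises to a double bond, and C8-C4 drops to a single bond. The path considered is exo, with the reacting atoms in a ring of six atoms at the saddle point.

The forecaster reasoned that bromine on the ring should alter its reactivity only a little. It reasoned that the amide should help the alkene along, though as a weaker helper than other such groups. The forecaster thought that giving up the cyclic conjugation of the ring would keep the barrier from being small. For the reaction energy, the forecaster argued that two new single bonds should outweigh what is given up, and it expected the bicyclic frame to limit the energy released.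

At this point a convention is needed: energies are given in electronic energy at ωB97M-V/def2-TZVP//B3LYP-D3(BJ)/def2-SVP in the gas phase, unless something else is named, and a barrier is counted from the separated molecules. The saddle point then stands at a 19.3 kcal/mol barrier in electronic energy above the separated molecules at ωB97M-V/def2-TZVP//B3LYP-D3(BJ)/def2-SVP in the gas phase. The blind forecast of 19.0 kcal/mol for the barrier in electronic energy above the separated molecules at ωB97M-V/def2-TZVP//B3LYP-D3(BJ)/def2-SVP in the gas phase lies 0.3 kcal/mol under the calculated value and counts as a hit. On the energy of the adduct, the blind forecast of -12.0 kcal/mol for the reaction energy in electronic energy between the separate, relaxed molecules of the two sides at ωB97M-V/def2-TZVP//B3LYP-D3(BJ)/def2-SVP in the gas phase lies 7.7 kcal/mol over the calculated value.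

The same saddle point can be quoted in other kinds of energy. With vibrations in their ground state included, the result is a 20.6 kcal/mol barrier in electronic energy with zero-point energy above the separated molecules at ωB97M-V/def2-TZVP//B3LYP-D3(BJ)/def2-SVP in the gas phase. The thermal terms then lead to a 19.8 kcal/mol barrier in enthalpy above the separated molecules at ωB97M-V/def2-TZVP//B3LYP-D3(BJ)/def2-SVP in the gas phase. The next kind is a 34.0 kcal/mol barrier in free energy (harmonic, 1 atm) above the separated molecules at ωB97M-V/def2-TZVP//B3LYP-D3(BJ)/def2-SVP in the gas phase. In the treatment of low modes after Grimme, the entropy of each vibration is placed between that of a harmonic oscillator and that of a free rotor, closer to the rotor the softer the vibration, while zero-point energy and enthalpy stay harmonic. With it the calculation yields a 34.5 kcal/mol barrier in free energy (low modes after Grimme, 1 atm) above the separated molecules at ωB97M-V/def2-TZVP//B3LYP-D3(BJ)/def2-SVP in the gas phase. Changing the standard state leaves a 32.6 kcal/mol barrier in free energy (low modes after Grimme, 1 M) above the separated molecules at ωB97M-V/def2-TZVP//B3LYP-D3(BJ)/def2-SVP in the gas phase.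

Other levels can be applied to the same geometries: the barrier in electronic energy above the separated molecules in the gas phase, always with the saddle point and the minima on both sides as optimised at B3LYP-D3(BJ)/def2-SVP, comes to 16.1 kcal/mol at B3LYP-D3(BJ)/def2-SVP, 23.8 kcal/mol at B3LYP/6-31G(d), 15.9 kcal/mol at M06-2X/6-31G(d), 12.6 kcal/mol at PBE0-D3(BJ)/def2-SVP and 19.3 kcal/mol at ωB97M-V/def2-TZVP. Against the level of the geometry, in electronic energy in the gas phase, the change from B3LYP-D3(BJ)/def2-SVP to B3LYP/6-31G(d)//B3LYP-D3(BJ)/def2-SVP raises the barrier, counted from the separated molecules, by 7.6 kcal/mol. Likewise, in electronic energy in the gas phase, the change from B3LYP-D3(BJ)/def2-SVP to PBE0-D3(BJ)/def2-SVP//B3LYP-D3(BJ)/def2-SVP lowers the barrier, counted from the separated molecules, by 3.5 kcal/mol. As for the medium, going from the gas phase to the SMD (solvation model based on density) continuum model of acetonitrile at B3LYP-D3(BJ)/def2-SVP, in electronic energy, moves the barrier, counted from the separated molecules, by 0.6 kcal/mol, which counts as about the same, and going from the gas phase to the SMD (solvation model based on density) continuum model of toluene at B3LYP-D3(BJ)/def2-SVP, in electronic energy, moves the barrier, counted from the separated molecules, by 0.1 kcal/mol, which counts as about the same.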